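Which bonds change in the step `COC(=O)c1cc[c:3]([O:4]/[CH:9]=[N:2]/C)nc1>>COC(=O)c1cc[c:3]([N:2](C)[CH:9]=[O:4])nc1`, and what barrier does it have in two kinds of calculation?

C3 is a carbon of a six-membered pyridine ring, and its two ring neighbours are the ring nitrogen and a ring carbon bearing hydrogen. Opposite C3 in the ring stands the carbon that bears the methyl ester group. Outside the ring, C3 bears O4. O4 is singly bonded to both C3 and C9. C9 bears one hydrogen and a double bond to N2, and N2 bears one methyl group. The reacting atoms therefore form an open chain, C3, O4, C9, N2, attached to the ring at C3. As drawn, from left to right, this step is a Chapman rearrangement.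

Four bonds are concerned, all of them among these four atoms. The C3-N2 bond forms, joining two atoms that O4 and C9 keep apart in the reactant. The C3-O4 bond breaks, and the pyridine ring passes from oxygen to nitrogen. O4-C9 rises to a double bond, and C9-N2 drops to a single bond. The ester group, the ring nitrogen, the methyl group on N2 and the hydrogen on C9 stay on the atoms that bear them in the reactant. Both sides have the same atoms and carry no formal charge, so this is an isomerisation of one molecule with no partner. What is new in the product is a formyl group on nitrogen: N2 bears the ring at C3, the methyl group and C9, while O4 is bonded to C9 alone.

Gas phase, electronic energies, barriers from the reactant at its lowest located minimum; the geometries come from B3LYP-D3(BJ)/def2-SVP. This step's barrier reads 39.5 kcal/mol at M06-2X/def2-TZVP and 36.7 kcal/mol at ωB97M-V/def2-TZVP, a move by -2.8 kcal/mol. Among the 117 steps of its class computed alike the median move is -3.1 kcal/mol; between -3.9 kcal/mol and -2.7 kcal/mol lie eight of ten: this step lies inside that span. In eight of ten or more of these steps the class's median, added to the barrier at M06-2X/def2-TZVP, gave the barrier at ωB97M-V/def2-TZVP to within 0.8 kcal/mol: on a next step of the class computed alike allow for that much. For this step too the sum came within the allowance: 36.4 kcal/mol, 0.3 kcal/mol from its barrier at ωB97M-V/def2-TZVP; with nothing added the two barriers lie 2.8 kcal/mol apart; this step is one of the 117 steps counted.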